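Look at the reaction as drawn, and start with what sits on the reacting atoms: `CC[N+:7](=[CH2:8])[O-:4].C/[N:9]=[CH:3]/CC(F)F>>CC[N:7]1[CH2:8][C@@H:3](CC(F)F)[N:9](C)[O:4]1`. N7 carries an ethyl group, C8 is a methylene end, N9 carries a methyl group, and C3 carries one hydrogen and a methylene that leads on to a difluoromethyl group. As drawn, from left to right, this step is a 1,3-dipolar cycloaddition of a nitrone to an imine. This way round is one of two ways in which these two partners could add; calculation alone does not settle which way such partners take in an experiment. What are you looking at on the left? In the nitrone, `[CH2:8]=[N+:7]([O-:4])CC`, N7 is double-bonded to C8 and single-bonded to O4, with the formal positive charge on N7 and the formal negative charge on O4. In the imine, `C/[N:9]=[CH:3]/CC(F)F`, N9 and C3 share the double bond. And on the right? The product, `CC[N:7]1[CH2:8][C@@H:3](CC(F)F)[N:9](C)[O:4]1`, is one neutral molecule with a saturated ring of five atoms: N7, C8, C3, N9 and O4, in that order. Which bonds are new? C8-C3 forms between the two carbons, and O4-N9 forms between the oxygen of the nitrone and the nitrogen of the imine. What is gone from the drawing? C8-N7 drops to a single bond, C3-N9 drops to a single bond, and the two formal charges are lost. C3 is a stereocentre in the product as drawn. The energies are electronic, in the gas phase; one set of geometries, optimised at B3LYP-D3(BJ)/def2-SVP, serves both levels; each reaction energy is taken between the separate, relaxed molecules of the two sides. From B3LYP-D3(BJ)/def2-SVP to B3LYP-D3(BJ)/def2-TZVP this step's reaction energy goes from 2.4 kcal/mol to 9.2 kcal/mol, a shift of +6.8 kcal/mol. Within the class, over 73 counted steps, shifts run from +6.9 kcal/mol to +9.6 kcal/mol in eight cases of ten, with a median of +7.7 kcal/mol; not among those counted, this step lies under that span. As to a further step of the class, its reaction energy at B3LYP-D3(BJ)/def2-SVP plus 7.7 kcal/mol stands for the one at B3LYP-D3(BJ)/def2-TZVP; the margin is 1.9 kcal/mol (how far the span above reaches from its median); that margin is on the change of level alone. Worked on this step, 2.4 kcal/mol plus 7.7 kcal/mol makes 10.1 kcal/mol; the calculation at B3LYP-D3(BJ)/def2-TZVP has 9.2 kcal/mol, 0.9 kcal/mol away, inside the margin; a step beyond the span's end nearer the median can still lie inside the margin, which is the span's longer side.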